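`C[CH:3]([OH:5])[N:6](O)[C:8](=O)O`

The bonds C8-O5, N6-C8 and C3-O5 are those to be made and broken in the reaction `C[CH:3]([OH:5])[N:6](O)[C:8](=O)O>>C/[CH:3]=[N:6]/O.O=[C:8](O)[OH:5]`. A carbon-oxygen bond forms, a carbon-nitrogen bond breaks, a carbon-oxygen bond breaks and a carbon-nitrogen single bond becomes a double bond: this step and the other members of its class, steps that start from one molecule, taken from two public data sets and computed anew, share this pattern of bonds. Membership goes by the changing bonds and by which of them share an atom, not by what else the molecule bears; the largest member has 10 non-hydrogen atoms. The reactant is a single open-chain molecule with N6 at its centre. N6 bears C3, C8 and a hydroxyl group, and carries no hydrogen. C3 bears a methyl group, one hydrogen and the hydroxyl oxygen O5. C8 bears a carbonyl oxygen and a hydroxyl group, and N6 is its only link to the rest of the molecule. O5 and C8 are connected only through C3 and N6. At the saddle point the reacting atoms C3, N6, C8 and O5 form a ring of four atoms. C8-O5 forms, N6-C8 breaks, C3-O5 breaks and C3-N6 rises to a double bond. Two molecules result from the one. One product is the oxime of acetaldehyde, in which C3 bears the methyl group, a hydrogen and a double bond to N6, and N6 bears the hydroxyl group. The other product is carbonic acid, in which C8 bears three oxygens, O5 among them, and O5 is a hydroxyl oxygen. Both barriers count from the minimum at the reactant end of the path, at B3LYP-D3(BJ)/def2-SVP, with geometries and harmonic frequencies of that level, as an ideal gas at 298.15 K and 1 atm; in this class one molecule passes through the saddle point. Three terms lead from the electronic barrier to the free energy of activation: zero-point energy, thermal enthalpy, and minus the temperature times the entropy, each as a change. This step's barrier goes from 56.6 kcal/mol in electronic energy to 54.9 kcal/mol in free energy: by -1.7 kcal/mol. 134 steps counted for the class: a median correction of -2.9 kcal/mol, four in five between -4.4 kcal/mol and -1.5 kcal/mol; this step's correction lies inside that range. The rule to carry over: electronic barrier less 2.9 kcal/mol gives the barrier in free energy, within 1.5 kcal/mol for at least four in five counted steps. On this step the rule predicts 53.7 kcal/mol, the calculation finds 54.9 kcal/mol, 1.2 kcal/mol away, inside the margin.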